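How do I read this step from its structures, and what does its barrier tell me about a next step of the same class?

Begin with what sits at the reacting atoms in `C[C:4](/[CH:9]=[C:8](/C=O)[CH:1]=[CH2:2])=[C:5]=O>>C[C:4]1=[CH:9][C:8](C=O)=[CH:1][CH2:2][C:5]1=O`: C5 is the central carbon of the ketene and bears the oxygen, and C2 is the methylene end of a vinyl group. The step drawn here, read from left to right, is a six-electron ring closure of a dienylketene to a cyclohexa-2,4-dienone. The neighbour of C5 is C4, which carries a methyl group and a single bond to C9. C9 is a ring-free alkene carbon with one hydrogen, double-bonded to C8, and C8 carries a formyl group and the vinyl group made of C1 and C2. C5-C2 forms, and this new bond closes a six-membered ring of C5, C4, C9, C8, C1 and C2. C5-C4 drops to a single bond, C4-C9 rises to a double bond, C9-C8 drops to a single bond, C8-C1 rises to a double bond, and C1-C2 drops to a single bond. In the product, C5 is a ring ketone carbon and C2 is a methylene group joined to C1 and C5.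

Counted from the minimum at the reactant end of the path: electronic energies, gas phase, geometries from B3LYP-D3(BJ)/def2-SVP throughout. From B3LYP-D3(BJ)/def2-SVP to ωB97M-V/def2-TZVP this step's barrier goes from 5.2 kcal/mol to 8.1 kcal/mol: by +2.9 kcal/mol. For that change the class's median is +3.7 kcal/mol over 62 steps computed alike; eight of ten lie between +3.3 kcal/mol and +3.9 kcal/mol; this step lies under the lower end of that span. The barrier at ωB97M-V/def2-TZVP of a next step computed alike is estimated by its barrier at B3LYP-D3(BJ)/def2-SVP with the class's median added, give or take 0.4 kcal/mol: in the class itself that held for eight of ten or more of the steps. Left as it stands, this step's 5.2 kcal/mol at B3LYP-D3(BJ)/def2-SVP lies 2.9 kcal/mol from its barrier at ωB97M-V/def2-TZVP; with the median added the sum reads 8.9 kcal/mol and misses by 0.8 kcal/mol: outside the allowance. This step is one of the 62 steps counted.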